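Start with the drawing: `COC(=O)[C:9]1=[C:5](C2OCCO2)[CH2:4][N:6]=[N:2][CH2:1]1>>COC(=O)[C:9]([C:5](C1OCCO1)=[CH2:4])=[CH2:1].[N:6]#[N:2]`. The left side is a six-membered ring made of C1, N2, N6, C4, C5 and C9, with a nitrogen-nitrogen double bond on one side and a carbon-carbon double bond across from it. C9 carries the methyl ester group. C5 carries a dioxolane ring. C1 and C4 are the two methylene groups of the ring, each bonded to a ring nitrogen: C1 is next to the ester-bearing C9, and C4 is next to C5.

Reading across to the right side, C4-N6 and C1-N2 break, and N2 and N6 leave as dinitrogen, with N2-N6 ending as a triple bond. What stays behind is an open chain of four carbons with C1 and C4 as its methylene ends. C4-C5 rises to a double bond, C9-C1 rises to a double bond, and C5-C9 drops to a single bond. The ester stays on C9 and the dioxolane stays on C5. As drawn, from left to right, this step is a retro-Diels-Alder loss of dinitrogen from a 3,6-dihydropyridazine to a diene.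

The saddle point of this step and the minima on both sides were optimised at B3LYP-D3(BJ)/def2-SVP. Three further levels are single points on those structures. For someone planning to use this ring, the questions are plain. How high is the barrier to losing the nitrogen? How much does that figure differ from level to level? How much energy comes out between the ring and the separated products? What follows is electronic energy at B3LYP-D3(BJ)/def2-SVP in the gas phase wherever nothing else is named, with each barrier counted from the reactant at its lowest located minimum.

Take the differences from the geometry's own level, one at a time. For the first single point, going from B3LYP-D3(BJ)/def2-SVP to M06-2X/6-311+G(d,p)//B3LYP-D3(BJ)/def2-SVP, in electronic energy in the gas phase, raises the barrier, counted from the reactant at its lowest located minimum, by 1.4 kcal/mol. For the second, going from B3LYP-D3(BJ)/def2-SVP to ωB97X-D/6-311+G(d,p)//B3LYP-D3(BJ)/def2-SVP, in electronic energy in the gas phase, raises the barrier, counted from the reactant at its lowest located minimum, by 3.9 kcal/mol. For the third, going from B3LYP-D3(BJ)/def2-SVP to ωB97X-D/def2-TZVP//B3LYP-D3(BJ)/def2-SVP, in electronic energy in the gas phase, raises the barrier, counted from the reactant at its lowest located minimum, by 3.8 kcal/mol.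

Now the barriers themselves, in that order. The starting figure for the loss of nitrogen is an 8.7 kcal/mol barrier in electronic energy above the reactant at its lowest located minimum at B3LYP-D3(BJ)/def2-SVP in the gas phase. The first single point puts the step at a 10.1 kcal/mol barrier in electronic energy above the reactant at its lowest located minimum at M06-2X/6-311+G(d,p)//B3LYP-D3(BJ)/def2-SVP in the gas phase. The second puts it at a 12.6 kcal/mol barrier in electronic energy above the reactant at its lowest located minimum at ωB97X-D/6-311+G(d,p)//B3LYP-D3(BJ)/def2-SVP in the gas phase. The third puts it at a 12.6 kcal/mol barrier in electronic energy above the reactant at its lowest located minimum at ωB97X-D/def2-TZVP//B3LYP-D3(BJ)/def2-SVP in the gas phase.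

Now the other end of the path, with the diene and dinitrogen apart. The optimised structures yield a reaction energy in electronic energy between the separate, relaxed molecules of the two sides at B3LYP-D3(BJ)/def2-SVP in the gas phase that comes to -28.1 kcal/mol. The first single point brings a reaction energy in electronic energy between the separate, relaxed molecules of the two sides at M06-2X/6-311+G(d,p)//B3LYP-D3(BJ)/def2-SVP in the gas phase that comes to -34.7 kcal/mol. The second brings a reaction energy in electronic energy between the separate, relaxed molecules of the two sides at ωB97X-D/6-311+G(d,p)//B3LYP-D3(BJ)/def2-SVP in the gas phase that comes to -31.8 kcal/mol, and the third brings a reaction energy in electronic energy between the separate, relaxed molecules of the two sides at ωB97X-D/def2-TZVP//B3LYP-D3(BJ)/def2-SVP in the gas phase that comes to -33.1 kcal/mol.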